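Of the two ring bonds this step has to make, which one actually exists at the moment the energy peaks? The step is `O=[C:8]=[C:6](Cl)Cl.CC(=O)N(C)[C:5]#[C:7]C(F)(F)F>>CC(=O)N(C)[C:5]1=[C:7](C(F)(F)F)[C:6](Cl)(Cl)[C:8]1=O`. The step drawn here, read from left to right, is a [2+2] cycloaddition of a ketene with an alkyne to a cyclobutenone. Partner A is `O=[C:8]=[C:6](Cl)Cl`, which bears C6 and C8, and partner B is `CC(=O)N(C)[C:5]#[C:7]C(F)(F)F`, which bears C5 and C7.

Start with what the drawing gives. C8 carries the oxygen and stays bonded to it, ending as the carbonyl carbon of the product. C6 carries two chlorines and keeps both. C5 carries a nitrogen that also bears a methyl and an acetyl group, and C7 carries the trifluoromethyl group. Two bonds form, C6-C7 and C8-C5. The product holds a four-membered ring. C6-C8 drops to a single bond, and the triple bond C5-C7 ends as a double bond in the ring.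

That leaves open questions. Do the two new bonds form in step? Which partner gives up electrons? What does each partner pay to reach the saddle point?

Begin with the distances. The optimised saddle point has C6-C7 at 2.77 Å and C8-C5 at 1.84 Å at the transition state. Distances alone leave the progress of each bond open, and bond orders address it. The charges are IAO charges and the bond orders are of Wiberg's kind, in the IAO basis. The saddle point carries a C8-C5 bond order of 0.42 at the transition state and a C6-C7 bond order of 0.11. How far has each bond travelled toward the product? C8-C5 has covered 44% of the way to its product bond order at the transition state, whereas C6-C7 has covered 11% of the way to its product bond order. Along the path C6-C7 lags behind C8-C5, and the path runs in two stages through a single transition state, with no minimum between them.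

What moves at the crossing itself? The structure has a single imaginary frequency of 301i cm-1, and C8-C5 makes up 99% of the stretching of the two forming bonds in the imaginary mode.

Where does this point lie between the two ends? The two forming bonds have made 27% of their change in bond order on average at the transition state, and the transition state is early.

Which way has charge run by then? Partner B has given up 0.20 e of charge at the transition state.

Now for the energies. What follows is free energy (harmonic, 1 atm) at B3LYP-D3(BJ)/def2-SVP in the gas phase, with each barrier counted from the complex of the two partners, wherever nothing else is named. Turning to the orbitals of the partners, the gap from the HOMO of partner A to the LUMO of partner B, 5.8 eV, is larger than the gap from the HOMO of partner B to the LUMO of partner A, 4.6 eV. What does the bending cost each partner? The electronic distortion energy of partner B at B3LYP-D3(BJ)/def2-SVP in the gas phase, 6.0 kcal/mol, is smaller than that of partner A, 22.9 kcal/mol. Against that cost stands an electronic interaction energy of -14.7 kcal/mol between the two distorted partners at the transition state at B3LYP-D3(BJ)/def2-SVP in the gas phase.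

How high is the climb? The calculation gives a 25.2 kcal/mol barrier at B3LYP-D3(BJ)/def2-SVP in the gas phase, in free energy (harmonic, 1 atm), above the complex of the two partners. And where does the step end? The path closes with a -44.1 kcal/mol reaction energy at B3LYP-D3(BJ)/def2-SVP in the gas phase, in free energy (harmonic, 1 atm), between the minima at the two ends of the path.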